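`O=C[C:5](=[CH2:8])[CH2:1][S:2][C:6]#[N:9]>>O=C[C:5]([CH2:8][N:9]=[C:6]=[S:2])=[CH2:1]` and `CC(C)(C)O[C:5](=[CH2:8])[CH2:1][S:2][C:6]#[N:9]>>CC(C)(C)O[C:5]([CH2:8][N:9]=[C:6]=[S:2])=[CH2:1]`.

The two reactions drawn here belong to one class: read from left to right, each is a [3,3]-sigmatropic rearrangement of an allylic cyanate or thiocyanate to an isocyanate or isothiocyanate.

Both members share one chain of six atoms, C8, C5, C1, S2, C6 and N9, and both start from an allylic thiocyanate. In each reactant the terminal methylene carbon C8 is double-bonded to C5, and C5 is joined to the methylene carbon C1. C1 carries the sulfur S2, and S2 is bound to the cyano group, whose carbon C6 is triple-bonded to N9. In both members the new bond N9-C8 forms and S2-C1 breaks. C5-C8 drops to a single bond, C1-C5 rises to a double bond, C6-S2 rises to a double bond, and N9-C6 goes from triple to double. The one group that is changed stands on C5. The formyl member carries a formyl group there, bound through its carbon, and the tert-butoxy member carries a tert-butoxy group, bound through its oxygen. Neither N9-C8 nor S2-C1 ends on C5, so the group sits on the atom next to both C1 and C8, the two carbons that lose and gain a bond. Each product is an allylic isothiocyanate: C8 carries N9, C1 is the terminal methylene carbon double-bonded to C5, and C6 is double-bonded to both N9 and S2.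

The zero of both barriers is the reactant at its lowest located minimum; electronic energy and the level B3LYP-D3(BJ)/def2-SVP apply to every barrier here; each structure is the one optimised in the gas phase, with the solvent model added by a single-point calculation; a gap is called only where it is larger than 1.0 kcal/mol.

In the gas phase the barrier is 20.1 kcal/mol for the formyl member and 22.7 kcal/mol for the tert-butoxy member; between the two lies a gap of 2.6 kcal/mol, the formyl member being the lower.

For the formyl member the barrier in a conductor-like polarizable continuum model of toluene is 20.5 kcal/mol, for the tert-butoxy member it is 22.6 kcal/mol; the formyl member's is the lower by 2.1 kcal/mol.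

Between the gas phase and the conductor-like model of toluene the two barriers move by +0.4 kcal/mol (the formyl member) and -0.1 kcal/mol (the tert-butoxy member); the gap between the two, counted as the tert-butoxy member's barrier less the formyl member's, changes from +2.6 kcal/mol to +2.1 kcal/mol, by 0.5 kcal/mol.

Over 206 counted pairs, made of 148 reactions of this class, barriers move by 0.6 kcal/mol in the median, gaps by 0.4 kcal/mol, each taken without its sign; in eight of ten pairs the gap moves by 1.1 kcal/mol at most; counted over the 141 pairs whose gap is called in the gas phase: the same order in the conductor-like model of toluene in 137, the other order in none, too close to call in 4; the count takes in this pair too.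

As for a further pair of this class, the estimate of the gap in the conductor-like model of toluene is the gap in the gas phase, to within 1.1 kcal/mol in eight cases of ten; against a gap's 0.4 kcal/mol, a barrier's own median move is 0.6 kcal/mol: more, but not twice as much; these numbers leave aside how near the continuum model comes to the truth.

The gap of this pair moves by 0.5 kcal/mol, which lies within the 1.1 kcal/mol that covers eight cases of ten; the order of the two holds, with the formyl member the lower in the gas phase as in the conductor-like model of toluene.

How often such an estimate holds was counted on some computed cases of the class; for further cases it may hold less often.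

With the geometries unchanged, a better level, ωB97M-V/def2-TZVP, gives gas-phase barriers of 27.9 kcal/mol for the formyl member and 30.9 kcal/mol for the tert-butoxy member.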